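We begin at the board with the frontier orbitals of the two molecules in this step: `[CH:7]#[N+:3][NH-:8].CC(=O)OCC/[CH:2]=[N:4]/C>>CC(=O)OCC[C@@H:2]1[NH:8][N:3]=[CH:7][N:4]1C`. Partner A is `[CH:7]#[N+:3][NH-:8]`, which bears N3, C7 and N8, and partner B is `C/[N:4]=[CH:2]/CCOC(C)=O`, which bears C2 and N4. Partner A has the HOMO of partner A at -6.5 eV at B3LYP-D3(BJ)/def2-SVP and the LUMO of partner A at -0.7 eV at B3LYP-D3(BJ)/def2-SVP. Partner B has the HOMO of partner B at -6.9 eV at B3LYP-D3(BJ)/def2-SVP and the LUMO of partner B at -0.2 eV at B3LYP-D3(BJ)/def2-SVP. Which pairing of filled and empty orbital do we take up? The gap from the HOMO of partner A to the LUMO of partner B at B3LYP-D3(BJ)/def2-SVP, 6.3 eV, and the gap from the HOMO of partner B to the LUMO of partner A at B3LYP-D3(BJ)/def2-SVP, 6.2 eV, are about the same.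

The step drawn here, read from left to right, is a 1,3-dipolar cycloaddition of a nitrile imine to an imine.

Let us read the structures. In partner A, the chain runs C7, N3, N8: C7 carries a hydrogen and is triple-bonded to N3, N3 carries the formal positive charge, and N8 carries a hydrogen and the formal negative charge. In partner B, C2 is double-bonded to N4; N4 bears a methyl group, and C2 bears a chain that ends in an ester group. C7-N4 and N8-C2 form, and a ring of five atoms closes, made of C2, N4, C7, N3 and N8. N4-C2 drops to a single bond. C7-N3 is drawn triple on the left and double on the right. Do the two new bonds move at one pace, and where on the path does the saddle point lie?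

The optimised structure has 2.02 Å for C7-N4 and 2.79 Å for N8-C2 at the transition state. For comparison, we write down a C7-N4 distance of 1.39 Å at the product end of the path and an N8-C2 distance of 1.47 Å. Which new bond has come further? For this question, bond orders are Wiberg bond orders in the IAO basis and charges are IAO charges, at B3LYP-D3(BJ)/def2-SVP. C7-N4 stands at 31% of its change in bond order at the transition state, and N8-C2 stands at 8% of its change in bond order. Along the path N8-C2 lags behind C7-N4. The path runs in two stages through a single transition state, with no minimum between them. As for its place on the path, the saddle point is early, and the two forming bonds have made 19% of their change in bond order on average at the transition state. What of the bonds already present? The same structure has a C7-N3 bond order of 2.00 and an N4-C2 bond order of 1.80.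

Which partner gives electrons? Partner B has given up 0.17 e of charge at the transition state, and partner A has taken up 0.17 e of charge at the transition state.

What does it cost to bend each partner into shape? Here we turn to energies: unless something else is named, barriers are counted from the separated molecules and given in electronic energy, in the gas phase, at ωB97M-V/def2-TZVP//B3LYP-D3(BJ)/def2-SVP. The electronic distortion energy of partner A at B3LYP-D3(BJ)/def2-SVP in the gas phase, 14.6 kcal/mol, is larger than that of partner B, 3.9 kcal/mol. Against this cost we set an electronic interaction energy of -14.8 kcal/mol between the two distorted partners at the transition state at B3LYP-D3(BJ)/def2-SVP in the gas phase.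

How high is the climb? The calculation gives a 6.7 kcal/mol barrier at ωB97M-V/def2-TZVP//B3LYP-D3(BJ)/def2-SVP in the gas phase, in electronic energy, above the separated molecules. And where does the step end? Next comes a reaction energy of -62.3 kcal/mol at ωB97M-V/def2-TZVP//B3LYP-D3(BJ)/def2-SVP in the gas phase, in electronic energy, between the separate, relaxed molecules of the two sides.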